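`COC[N:3]=[N+:6]=[N-:4].C[C:2](C(=O)C(F)(F)F)=[CH2:5]>>COC[N:3]1[N:6]=[N:4][CH2:5][C@@:2]1(C)C(=O)C(F)(F)F`

`C=C[N:3]=[N+:6]=[N-:4].C[C:2](C(=O)C(F)(F)F)=[CH2:5]>>C=C[N:3]1[N:6]=[N:4][CH2:5][C@:2]1(C)C(=O)C(F)(F)F`

The pair shown is made of two reactions of a single class: from left to right as drawn, a 1,3-dipolar cycloaddition of an azide to an alkene each time.

The methoxymethyl member and the vinyl member have the same alkene on the left-hand side: C2 carries a methyl group and a carbonyl group bearing a trifluoromethyl group, and C5 is the methylene end of the double bond C2-C5. Beside it stands an azide in each case, a chain of three nitrogens: N3 holds the substituent, N6 in the middle has the formal plus charge, and N4 at the end has the formal minus charge. The right-hand side of each member is one molecule, with a five-membered ring made of N3, N6, N4, C5 and C2. N3-C2 forms, and N4-C5 forms. C2-C5 drops to a single bond, and N3-N6 drops to a single bond. No pair of atoms bonded on the left-hand side is left unbonded on the right-hand side, and the formal charges on N6 and N4 are gone.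

One group is changed: the substituent on N3. In the methoxymethyl member, the methylene carbon of that group is bonded to N3 and carries the methoxy oxygen. In the vinyl member, one carbon of the group's carbon-carbon double bond is bonded to N3. On both sides of each member the group stands directly on N3, an atom whose bonds change: on the left-hand side at the end of the nitrogen chain, on the right-hand side on the ring nitrogen bonded to C2.

Two reaction energies within 1.0 kcal/mol of each other are too close to call; otherwise the more negative one is named as the lower; reactants and products keep the structures optimised at B3LYP-D3(BJ)/def2-SVP, at whichever level their energy is computed; the four reaction energies are electronic energies, computed for the gas phase; right-hand side less left-hand side, taken between the separate, relaxed molecules of the two sides: that is either member's reaction energy.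

Taken at B3LYP-D3(BJ)/def2-SVP, the reaction energy is -27.6 kcal/mol in the methoxymethyl member's case and -25.1 kcal/mol in the vinyl member's; the methoxymethyl member's reaction energy is the lower of the two, by 2.5 kcal/mol.

At ωB97M-V/def2-TZVP, -28.7 kcal/mol is computed as the reaction energy of the methoxymethyl member, -27.7 kcal/mol as that of the vinyl member; with a difference of 1.0 kcal/mol no lower member is named.

The vinyl member's reaction energy less the methoxymethyl member's equals the energy of an exchange on paper, in which the vinyl member's reaction runs forwards and the methoxymethyl member's backwards.

On going from B3LYP-D3(BJ)/def2-SVP to ωB97M-V/def2-TZVP the reaction energy of the methoxymethyl member shifts by -1.1 kcal/mol, the one of the vinyl member by -2.6 kcal/mol; the difference reads +2.5 kcal/mol at B3LYP-D3(BJ)/def2-SVP and +1.0 kcal/mol at ωB97M-V/def2-TZVP and so changes by 1.5 kcal/mol.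

In this class, where 490 pairs of 505 reactions are counted, a pair's difference changes by a median of 0.4 kcal/mol, against 2.9 kcal/mol for a reaction energy alone, both as sizes; in eight pairs out of ten the change is 0.9 kcal/mol or less; of 350 pairs with a lower member at B3LYP-D3(BJ)/def2-SVP, that member is still the lower at ωB97M-V/def2-TZVP in 297, the other one in 3, and the call is too close in 50; that count includes this pair.

If the pair is a new one of this class, no correction is applied: the difference at B3LYP-D3(BJ)/def2-SVP is taken over at ωB97M-V/def2-TZVP, and eight times out of ten that misses by 0.9 kcal/mol or less; the ranking is kept in 297 of 350 ranked pairs; the 0.4 kcal/mol of a difference compares with 2.9 kcal/mol for a reaction energy on its own: at least double; what is measured is the change of level, not the error of either level.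

Carried over unchanged, this pair's difference would be off by 1.5 kcal/mol, outside the 0.9 kcal/mol allowed; the methoxymethyl member lies lower at B3LYP-D3(BJ)/def2-SVP, while at ωB97M-V/def2-TZVP no lower member can be named.

How often such an estimate holds was counted on some computed cases of the class; for further cases it may hold less often.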